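What can be read off the drawing before any number is asked for? The reactant is `N=[C:2]=[C:1](N)/[CH:7]=[CH:3]/N`. C2 is the middle carbon of a cumulated unit, doubly bonded to an outer nitrogen on one side and to C1 on the other. C1 carries an amino group and is joined to C7. C7 is doubly bonded to C3, and C3 carries the other amino group. The product is `[H]/N=[C:2]1\[C:1](N)=[CH:7][CH:3]1N`, a ring of four carbons with the imine nitrogen outside it. One bond forms, C3-C2. In the drawing C1-C2 drops to a single bond, C1-C7 rises to a double bond, and C7-C3 drops to a single bond.

What would one say from the structures alone? The forecaster reasoned that the amino group on C3 should push electrons toward the closing end. It reasoned that the nitrogen on C2 could take up the displaced electrons. The barrier was therefore expected to be lower than that of an unsubstituted closure of this kind. The forecaster argued that the cost of the small ring would be paid as the ring closes, so the transition state should come late. With one bond forming in a single motion, the forecaster expected a path in one stage.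

A sceptic needs the conventions next. For everything that follows, energies are given in electronic energy at B3LYP-D3(BJ)/def2-SVP in the gas phase, unless something else is named, and a barrier is counted from the minimum at the reactant end of the path. Also, charges are IAO charges and bond orders are Wiberg bond orders in the IAO basis.

How high is the top of the path? The search for the saddle point ends with a 21.3 kcal/mol barrier in electronic energy above the minimum at the reactant end of the path at B3LYP-D3(BJ)/def2-SVP in the gas phase. A single-point energy on the same geometry yields a 23.4 kcal/mol barrier in electronic energy above the minimum at the reactant end of the path at ωB97M-V/def2-TZVP//B3LYP-D3(BJ)/def2-SVP in the gas phase. On the height, the blind forecast of 26.0 kcal/mol for the barrier in electronic energy above the minimum at the reactant end of the path at B3LYP-D3(BJ)/def2-SVP in the gas phase came out 4.7 kcal/mol too high.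

Where do C3 and C2 stand on the way to that top? The thing to look at is their distance and the bond order between them. In the calculation, at 25% of the stretch of the path in which the bonds change the electronic energy at B3LYP-D3(BJ)/def2-SVP in the gas phase is 18.2 kcal/mol above the minimum at the reactant end of the path, with C3-C2 at 2.36 Å (bond order 0.20).

Where on this stretch does the top itself lie? Along the computed path, the transition state lies at 41% of the stretch of the path in which the bonds change. The bond that closes the ring has its own mark: C3-C2 reaches half of its change at 48% of that stretch. The blind forecast that the transition state would be late does not hold: judged by how far the bond changes have come, the transition state is early.

What remains to be known is where the closing bond and the energy stand at the product end of the stretch. There, at 100% of the stretch of the path in which the bonds change the electronic energy at B3LYP-D3(BJ)/def2-SVP in the gas phase is 0.3 kcal/mol above the minimum at the reactant end of the path, with C3-C2 at 1.64 Å (bond order 0.87).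

Does anything interrupt the run between the two ends? As to the profile, the blind forecast that the path would run in one stage holds: the path runs in one stage.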